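Bonds to keep straight in `CON(C)[CH2:2][N:8](C)[C:4](=O)O>>CON(C)/[CH:2]=[N:8]/C.O=[CH:4]O`: C4-H2 forms, C2-H2 breaks, N8-C4 breaks, and C2-N8 rises to a double bond. Reading the drawing: C2 is the carbon between the two nitrogens, it has two hydrogens, and H2 is one of them. N8 carries a methyl group and C4, and C4 carries a doubly bonded oxygen and a hydroxyl group. The other nitrogen carries a methoxy group and a methyl group and stays untouched. So H2 has to travel from C2 to C4, and C4 parts from N8. C4 leaves with H2 as `O=[CH:4]O`, and what remains is `C/[N:8]=[CH:2]/N(C)OC`, with C2 holding on to its other hydrogen. At the saddle point C2, H2, C4 and N8 form a ring of four atoms.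

The saddle point and the minima on both sides were optimised at B3LYP-D3(BJ)/def2-SVP. On those geometries, M06-2X/def2-TZVP and ωB97M-V/def2-TZVP are single points. Open questions for these notes: how high is the barrier at each of the three levels? What is the reaction energy at each? And how far does each single-point barrier lie from the barrier at the geometry's own level?

The level is B3LYP-D3(BJ)/def2-SVP in the gas phase and the energies are given in electronic energy, unless something else is named; a barrier is counted from the minimum at the reactant end of the path. Getting H2 across to C4 means passing the saddle point, and the calculation gives a barrier of 77.9 kcal/mol in electronic energy above the minimum at the reactant end of the path at B3LYP-D3(BJ)/def2-SVP in the gas phase. The first single point yields a barrier of 80.1 kcal/mol in electronic energy above the minimum at the reactant end of the path at M06-2X/def2-TZVP//B3LYP-D3(BJ)/def2-SVP in the gas phase. The second single point yields a barrier of 79.1 kcal/mol in electronic energy above the minimum at the reactant end of the path at ωB97M-V/def2-TZVP//B3LYP-D3(BJ)/def2-SVP in the gas phase.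

Now the two ends of the path. For the step as a whole, the calculation arrives at a reaction energy in electronic energy between the minima at the two ends of the path at B3LYP-D3(BJ)/def2-SVP in the gas phase that comes to 17.2 kcal/mol. Next on the list comes a reaction energy in electronic energy between the minima at the two ends of the path at M06-2X/def2-TZVP//B3LYP-D3(BJ)/def2-SVP in the gas phase that comes to 19.5 kcal/mol. The third entry is a reaction energy in electronic energy between the minima at the two ends of the path at ωB97M-V/def2-TZVP//B3LYP-D3(BJ)/def2-SVP in the gas phase that comes to 18.1 kcal/mol.

Back to the barrier, for the last open question, taking the single points in the same order. In electronic energy in the gas phase, the change from B3LYP-D3(BJ)/def2-SVP to M06-2X/def2-TZVP//B3LYP-D3(BJ)/def2-SVP raises the barrier, counted from the minimum at the reactant end of the path, by 2.2 kcal/mol. For the second single point, in electronic energy in the gas phase, the change from B3LYP-D3(BJ)/def2-SVP to ωB97M-V/def2-TZVP//B3LYP-D3(BJ)/def2-SVP raises the barrier, counted from the minimum at the reactant end of the path, by 1.2 kcal/mol.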